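Which bonds change in this step, and how high is its barrier? In `O=C(C(F)(F)F)[C:7]1([N+:2](=[O:1])[O-:5])CC[CH2:4]1>>O=C(C(F)(F)F)[C:7]1=[CH:4]CC1.[N:2](=[O:1])[OH:5]`, the reactant is a four-membered carbon ring in which C7 bears a nitro group and a trifluoroacetyl group, while C4, the ring neighbour of C7, is a methylene carbon bearing H4 and a second hydrogen. The step drawn here, read from left to right, is a five-centre loss of nitrous acid from a nitroalkane. The nitro group is drawn with a positive formal charge on N2, a double bond from N2 to O1, and a negative formal charge on O5. C7 bears no hydrogen, and its four bonds run to the carbonyl carbon, N2, C4 and a ring methylene carbon. H4-C4 breaks and H4-O5 forms, which takes H4 from carbon to oxygen. C7-N2 breaks as well, and the nitro group leaves the ring. C4-C7 rises to a double bond. The products are `O=C([C:7]1=[CH:4]CC1)C(F)(F)F`, a cyclobutene whose C4 now bears one hydrogen, and `[O:1]=[N:2][OH:5]`, nitrous acid, in which O5 bears the former H4 and neither N2 nor O5 carries a formal charge. Both barriers are electronic energies in the gas phase, counted from the reactant at its lowest located minimum, on geometries from B3LYP-D3(BJ)/def2-SVP. -2.2 kcal/mol: by so much this step's barrier moves from B3LYP-D3(BJ)/def2-SVP, 45.5 kcal/mol, to B3LYP-D3(BJ)/def2-TZVP, 43.3 kcal/mol. In its class the 94 steps computed alike have a median move of -1.6 kcal/mol; eight of ten moves range from -2.5 kcal/mol to -0.7 kcal/mol: this step lies inside that span. What carries over to a next step computed alike is the barrier at B3LYP-D3(BJ)/def2-SVP plus the class's median, with an allowance of 0.9 kcal/mol, as an estimate of the barrier at B3LYP-D3(BJ)/def2-TZVP: eight of ten or more of the steps counted came within the allowance. With no median added, this step's two barriers, 45.5 kcal/mol and 43.3 kcal/mol, are 2.2 kcal/mol apart; the class's median added gives a sum of 43.9 kcal/mol, 0.6 kcal/mol away: within the allowance. This step is not among the 94 steps counted.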